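`COC(=O)[N-:8]/[N+:1](C)=[N:3]/C.CCO[C:9]#[CH:4]`

Let us begin with the bonds that have to be made, N3-C4 and N8-C9, and you can read both off the reaction as drawn: `COC(=O)[N-:8]/[N+:1](C)=[N:3]/C.CCO[C:9]#[CH:4]>>CCO[C:9]1=[CH:4][N:3](C)[N:1](C)[N:8]1C(=O)OC`. The step drawn here, read from left to right, is a 1,3-dipolar cycloaddition of an azimine to an alkyne.

Take the two partners one at a time. In `C/[N:3]=[N+:1](\C)[N-:8]C(=O)OC` you have a chain of three nitrogens, N8, N1 and N3. N8 carries the formal negative charge and the ester group, N1 carries the formal positive charge and a methyl group, and N3 carries a methyl group and is joined to N1 by the double bond. In `[CH:4]#[C:9]OCC` you have the triple bond C4-C9, with the ethoxy group on C9 and a hydrogen on C4.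

Now, what has to be broken? Outright, no bond: every atom stays joined to its old neighbours. But N3-N1 drops to a single bond, and C4-C9 is a double bond in the drawn ring. Count that ring in `CCO[C:9]1=[CH:4][N:3](C)[N:1](C)[N:8]1C(=O)OC`: it has five atoms, N3, N1, N8, C9 and C4. So the two ends of the nitrogen chain go to the two ends of the triple bond, N3 to C4 and N8 to C9, and the charges drawn on N1 and N8 are gone.

You need two conventions before we walk the path. What follows is electronic energy at B3LYP-D3(BJ)/def2-SVP in the gas phase wherever nothing else is named, with each barrier counted from the complex of the two partners. By bond order is meant the Wiberg bond order in the IAO basis, by charge the IAO charge.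

Put your eye on the pairs N3 and C4, N8 and C9: at 4% of the stretch of the path in which the bonds change the electronic energy at B3LYP-D3(BJ)/def2-SVP in the gas phase is 9.7 kcal/mol above the complex of the two partners, with N3-C4 at 2.51 Å (bond order 0.07), N8-C9 at 2.64 Å (0.05).

Where does the transition state lie? The transition state lies at 37% of the stretch of the path in which the bonds change. And how does that position read? Judged by how far the bond changes have come, the transition state is early. The path runs in one stage.

How high is the saddle point? The climb comes out as a barrier of 16.8 kcal/mol in electronic energy above the complex of the two partners at B3LYP-D3(BJ)/def2-SVP in the gas phase. Beside it you can set a barrier of 21.6 kcal/mol in electronic energy above the complex of the two partners at ωB97M-V/def2-TZVP//B3LYP-D3(BJ)/def2-SVP in the gas phase.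

Stay with N3, C4, N8 and C9 and walk on along the path: at 99% of the stretch of the path in which the bonds change the electronic energy at B3LYP-D3(BJ)/def2-SVP in the gas phase is 35.3 kcal/mol below the complex of the two partners, with N3-C4 at 1.42 Å (bond order 1.08), N8-C9 at 1.61 Å (0.86). At 99% of that stretch the path is not yet at its end: the energy there lies 12.8 kcal/mol above the minimum at the product end of the path. The calculation finds a reaction energy in electronic energy between the minima at the two ends of the path at B3LYP-D3(BJ)/def2-SVP in the gas phase that comes to -48.1 kcal/mol.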